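`CC(=O)c1ccc(/[N:3]=[CH:5]/[O:9][C:1](C)=O)cc1`

Reacting atoms as drawn: N3 carries a benzene ring and is joined by a double bond to C5. C5 carries one hydrogen and O9. O9 is joined to C1, the carbonyl carbon of an acetyl group, and C1 also bears a methyl group and its doubly bonded oxygen. The ring has a second acetyl group, para to N3. These two acetyl groups need keeping apart in the notes: the one on the ring is a ketone and has no labelled atom, while the one on O9 holds the reacting carbon C1. The step as drawn is `CC(=O)c1ccc(/[N:3]=[CH:5]/[O:9][C:1](C)=O)cc1>>CC(=O)c1ccc([N:3]([C:1](C)=O)[CH:5]=[O:9])cc1`. As drawn, from left to right, this step is a Mumm rearrangement. One molecule goes in and one comes out, with the same atoms on both sides of the arrow. O9, C5 and N3 form a chain, with C5 in the middle, and the acetyl group passes from one end of that chain to the other. N3-C1 forms and O9-C1 breaks. C5-O9 rises to a double bond, and C5-N3 drops to a single bond. C1 keeps its methyl group and its carbonyl oxygen. The new thing in the product is a nitrogen with three carbon neighbours: N3 now bears the ring, the acetyl group through C1, and a formyl group, in which C5 has its hydrogen and O9 is the carbonyl oxygen. The ring and its para ketone are drawn alike on both sides. The geometries come from B3LYP-D3(BJ)/def2-SVP; the barriers, electronic energies in the gas phase, count from the reactant at its lowest located minimum. From B3LYP/def2-SVP to B3LYP-D3(BJ)/def2-SVP this step's barrier goes from 24.3 kcal/mol to 22.3 kcal/mol: by -2.0 kcal/mol. The 52 steps of its class computed alike show -0.9 kcal/mol in the median for that change, eight of ten between -1.8 kcal/mol and +0.3 kcal/mol: this step lies under the lower end of that span. The barrier at B3LYP/def2-SVP with the class's median added came within 1.2 kcal/mol of the barrier at B3LYP-D3(BJ)/def2-SVP in eight of ten or more of these steps: allow for as much on a next step of the class. This step's own sum, 23.4 kcal/mol, misses its barrier at B3LYP-D3(BJ)/def2-SVP by 1.1 kcal/mol: within the allowance; the allowance is the longer of the span's two sides, so a step beyond the span's nearer end can still lie within the allowance; with nothing added the two barriers lie 2.0 kcal/mol apart; this step is itself among the 52 steps counted.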